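`C[CH:6]([CH3:5])[CH:7](N)[O:3]N`

The bonds that change lie in a ring of four atoms, C5, C6, O3 and C7, and the step is a double shift across the C6-C7 link. In `C[CH:6]([CH3:5])[CH:7](N)[O:3]N>>C[CH:6]([O:3]N)[CH:7](N)[CH3:5]` the methyl carbon C5 leaves C6 and goes to C7, while the aminooxy oxygen O3 leaves C7 and goes to C6. C7-C5 forms and C6-O3 forms; C6-C5 breaks and C7-O3 breaks. The hydrogen member starts from `C[CH:6]([CH3:5])[CH:7](N)[O:3]N`, the amino member from `C[CH:6]([CH3:5])[C:7](N)(N)[O:3]N`. The one change is the group on C7, where a hydrogen atom gives way to a second amino group. C7 is itself an atom of the ring: it gives up its bond to O3 and takes up a bond to C5.

What does this exchange do to the barrier? How does each of the four bonds stand at the saddle point of either member, and what charge does C7 carry there?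

A convention comes before the energies: unless something else is named, an energy here is an electronic energy at ωB97M-V/def2-TZVP on geometries from B3LYP-D3(BJ)/def2-SVP in the gas phase, and a barrier is counted from the minimum at the reactant end of the path. According to the calculation, going from the hydrogen member to the amino member lowers the barrier in electronic energy above the minimum at the reactant end of the path at ωB97M-V/def2-TZVP//B3LYP-D3(BJ)/def2-SVP in the gas phase by 5.0 kcal/mol, from 94.7 kcal/mol to 89.7 kcal/mol.

The transition states are taken bond by bond, and here by bond order is meant the Wiberg bond order in the IAO basis, by charge the IAO charge, at B3LYP-D3(BJ)/def2-SVP. The bond that C7 gives up is the one to ask about at the outset. In the optimised structures, C7-O3 at the transition state of the hydrogen member, 2.42 Å, is shorter than that bond at the transition state of the amino member, 2.46 Å. Within the hydrogen member, at the transition state of the hydrogen member, C6-C5 is less advanced than C7-O3, and at the transition state of the hydrogen member, C7-C5 is less advanced than C7-O3. For the amino member, C7-O3 is further along than C6-C5 at the transition state of the amino member, and at the transition state of the amino member, C7-C5 is less advanced than C7-O3.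

Next is the bond that C7 receives from the methyl carbon. The computed geometries show that C7-C5 at the transition state of the amino member, 2.24 Å, is longer than that bond at the transition state of the hydrogen member, 2.20 Å. The other bond of that methyl carbon is C6-C5, and C6-C5 at the transition state of the amino member, 2.20 Å, is longer than that bond at the transition state of the hydrogen member, 2.14 Å. In the hydrogen member at the transition state of the hydrogen member, C6-C5 is further along than C7-C5; in the amino member C6-C5 is further along than C7-C5 at the transition state of the amino member.

There remains the bond of the oxygen atom to C6, the ring atom opposite the changed position. For it, C6-O3 at the transition state of the hydrogen member, 2.10 Å, is longer than that bond at the transition state of the amino member, 2.04 Å. In the hydrogen member C7-C5 and C6-O3 are about equally far along at the transition state of the hydrogen member.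

How is the charge spread over the ring? On the substituted carbon, the charge on C7 at the transition state of the hydrogen member, 0.14 e, is more negative than that at the transition state of the amino member, 0.36 e. On the migrating methyl carbon, the charge on C5 at the transition state of the hydrogen member, -0.50 e, is more positive than that at the transition state of the amino member, -0.53 e. For the other two ring atoms, the two members are about the same in the charge on C6 and the charge on O3, all at the transition state.

As to the place of the saddle point along the path, the transition state is central in both members. Where the step ends is the remaining item: the reaction energy in electronic energy between the minima at the two ends of the path at ωB97M-V/def2-TZVP//B3LYP-D3(BJ)/def2-SVP in the gas phase for the amino member, 5.3 kcal/mol, is higher than that for the hydrogen member, 4.1 kcal/mol.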